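You asked: when five alkynes that differ in one group add to the same diazo partner, how high is the barrier for each, and what else changes from member to member?

Look first at the drawn reaction of the isopropoxy member: `CC(=O)[CH:5]=[N+:6]=[N-:4].CC(C)OC[C:9]#[CH:7]>>CC(=O)[C@H:5]1[N:6]=[N:4][C:9](COC(C)C)=[CH:7]1`. C5 is the diazo carbon, and it carries an acetyl group and one hydrogen. N6 is the central nitrogen and N4 the terminal one. On the alkyne, C7 is the terminal carbon, with a hydrogen on it, and C9 is the inner carbon, which carries the group that varies.

All five members use the same diazo molecule, `CC(=O)[CH:5]=[N+:6]=[N-:4]`. All five also make the same changes. C5-C7 forms, N4-C9 forms, C5-N6 drops to a single bond, and C7-C9 goes from a triple bond to a double bond as drawn. The reacting atoms form a ring of five atoms at the transition state.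

Only the substituent on C9 differs, and every member has a methylene group directly on C9. In the isopropoxy member, that methylene carries an oxygen. In the 4-fluorophenyl, 4-methylphenyl and pentafluorophenyl members, it carries a ring. In the benzyl member, a second methylene stands between that carbon and the phenyl ring. That gives three groupings: oxygen, ring on one methylene, and ring on two methylene carbons.

Now the reasoning from the structures alone. The forecaster reasoned that the diazo partner would act as the nucleophile. The barrier should fall as the alkyne becomes more electron-poor and should rise as it becomes more electron-rich. The forecaster thought that the groups would act mainly by induction through a saturated carbon. The pentafluorophenyl group should pull hardest on the alkyne and should give the lowest barrier. The isopropoxy oxygen should pull less strongly and should come next. The 4-fluorophenyl member should sit below the 4-methylphenyl member, with mild withdrawal set against mild donation. The forecaster expected that the benzyl member would behave as a plain alkyl alkyne and would have the highest barrier.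

Before the numbers, one convention: what follows is electronic energy at ωB97M-V/def2-TZVP on geometries from B3LYP-D3(BJ)/def2-SVP in the gas phase, with each barrier counted from the complex of the two partners, wherever nothing else is named.

The blind forecast that the barriers would rise in the order the pentafluorophenyl member, the isopropoxy member, the 4-fluorophenyl member, the 4-methylphenyl member and the benzyl member does not hold: in rising order of the barrier in electronic energy above the complex of the two partners at ωB97M-V/def2-TZVP//B3LYP-D3(BJ)/def2-SVP in the gas phase: the isopropoxy member, 20.7 kcal/mol; the pentafluorophenyl member, 23.1 kcal/mol, and the 4-fluorophenyl member, 23.5 kcal/mol, and the benzyl member, 23.7 kcal/mol, and the 4-methylphenyl member, 23.9 kcal/mol, about the same. Set side by side, these barriers span a range of 3.2 kcal/mol between the lowest and the highest value of the barrier in electronic energy above the complex of the two partners at ωB97M-V/def2-TZVP//B3LYP-D3(BJ)/def2-SVP in the gas phase in the series.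

What about the reaction energy? The calculation gives a reaction energy of -46.4 kcal/mol in electronic energy between the minima at the two ends of the path at ωB97M-V/def2-TZVP//B3LYP-D3(BJ)/def2-SVP in the gas phase for the isopropoxy member. Next comes a reaction energy of -44.3 kcal/mol in electronic energy between the minima at the two ends of the path at ωB97M-V/def2-TZVP//B3LYP-D3(BJ)/def2-SVP in the gas phase for the 4-fluorophenyl member. Then there is a reaction energy of -43.9 kcal/mol in electronic energy between the minima at the two ends of the path at ωB97M-V/def2-TZVP//B3LYP-D3(BJ)/def2-SVP in the gas phase for the 4-methylphenyl member. The remaining two are a reaction energy of -43.7 kcal/mol in electronic energy between the minima at the two ends of the path at ωB97M-V/def2-TZVP//B3LYP-D3(BJ)/def2-SVP in the gas phase for the benzyl member and a reaction energy of -44.8 kcal/mol in electronic energy between the minima at the two ends of the path at ωB97M-V/def2-TZVP//B3LYP-D3(BJ)/def2-SVP in the gas phase for the pentafluorophenyl member.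

How far have the new bonds come at the saddle point? One definition is needed here: by bond order is meant the Wiberg bond order in the IAO basis, at B3LYP-D3(BJ)/def2-SVP. Across the series, the transition state is early in all five members. Take one case: C5-C7 has made 32% of its change in bond order at the transition state of the isopropoxy member, and N4-C9 has made 24% of its change in bond order. For a ring-bearing case, C5-C7 has made 32% of its change in bond order at the transition state of the pentafluorophenyl member, and N4-C9 has made 25% of its change in bond order.

How evenly do the bonds change? Here we have a synchronicity of 0.87 at the transition state of the isopropoxy member, a synchronicity of 0.88 at the transition state of the pentafluorophenyl member and a synchronicity of 0.89 at the transition state of the benzyl member. Beside these stand a synchronicity of 0.90 at the transition state of the 4-fluorophenyl member and a synchronicity of 0.90 at the transition state of the 4-methylphenyl member.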